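What has to be made in `C[C:4]#[N+:7][CH2-:8].C[C:6](Oc1ccccc1)=[CH2:3]>>C[C:4]1=[N:7][CH2:8][CH2:3][C@:6]1(C)Oc1ccccc1`? Two bonds form, C4-C6 and C8-C3, and they close a five-membered ring, drawn in the product with C4, N7, C8, C3 and C6 as its members. What has to be broken? The drawing shows no bond lost outright: C6-C3 drops to a single bond and C4-N7 from a triple to a double bond, while the methyl and phenoxy groups stay on C6 and the other methyl group stays on C4.

As drawn, from left to right, this step is a 1,3-dipolar cycloaddition of a nitrile ylide to an alkene.

A sceptic asks next what any number for this step stands on. The saddle point and the minima on both sides were optimised at B3LYP-D3(BJ)/def2-SVP, and every other level here is a single point on those structures. Three things have to be known: how high the saddle point stands above the separated molecules, what the reaction energy comes to, and how far each number depends on the level.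

What follows is electronic energy at B3LYP-D3(BJ)/def2-SVP in the gas phase wherever nothing else is named, with each barrier counted from the separated molecules.

How high, then, at the level that found the structures? The calculation arrives at a barrier of 6.5 kcal/mol in electronic energy above the separated molecules at B3LYP-D3(BJ)/def2-SVP in the gas phase. For the two ends of the step, the computed result is a reaction energy in electronic energy between the separate, relaxed molecules of the two sides at B3LYP-D3(BJ)/def2-SVP in the gas phase that comes to -68.6 kcal/mol.

What does a change of basis set alone give on these structures? The level to ask is B3LYP-D3(BJ)/def2-TZVP. Its single point yields a barrier of 9.1 kcal/mol in electronic energy above the separated molecules at B3LYP-D3(BJ)/def2-TZVP//B3LYP-D3(BJ)/def2-SVP in the gas phase. Beside it stands a reaction energy in electronic energy between the separate, relaxed molecules of the two sides at B3LYP-D3(BJ)/def2-TZVP//B3LYP-D3(BJ)/def2-SVP in the gas phase that comes to -63.3 kcal/mol. In electronic energy in the gas phase, the change from B3LYP-D3(BJ)/def2-SVP to B3LYP-D3(BJ)/def2-TZVP//B3LYP-D3(BJ)/def2-SVP raises the barrier, counted from the separated molecules, by 2.6 kcal/mol.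

What of B3LYP/6-31G(d), a level with another name and another basis set? On the same structures the calculation yields a barrier of 12.8 kcal/mol in electronic energy above the separated molecules at B3LYP/6-31G(d)//B3LYP-D3(BJ)/def2-SVP in the gas phase. The two ends of the step show a reaction energy in electronic energy between the separate, relaxed molecules of the two sides at B3LYP/6-31G(d)//B3LYP-D3(BJ)/def2-SVP in the gas phase that comes to -63.2 kcal/mol. In electronic energy in the gas phase, the change from B3LYP-D3(BJ)/def2-SVP to B3LYP/6-31G(d)//B3LYP-D3(BJ)/def2-SVP raises the barrier, counted from the separated molecules, by 6.3 kcal/mol.

One level remains, ωB97X-D/def2-SVP, and the same question goes to it: what does it assign to this one saddle point? Its single point brings a barrier of 8.8 kcal/mol in electronic energy above the separated molecules at ωB97X-D/def2-SVP//B3LYP-D3(BJ)/def2-SVP in the gas phase. For the ends of the step it brings a reaction energy in electronic energy between the separate, relaxed molecules of the two sides at ωB97X-D/def2-SVP//B3LYP-D3(BJ)/def2-SVP in the gas phase that comes to -77.5 kcal/mol. In electronic energy in the gas phase, the change from B3LYP-D3(BJ)/def2-SVP to ωB97X-D/def2-SVP//B3LYP-D3(BJ)/def2-SVP raises the barrier, counted from the separated molecules, by 2.3 kcal/mol. Outside that comparison, ωB97M-V/def2-TZVP, which benchmarks usually find more accurate, gives this step a reaction energy of -74.8 kcal/mol on the same geometries.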